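`COc1ccc([C:7]2=[CH:3][CH2:8][O:1][S@@:4](=O)[CH2:6]2)cc1`

A para-methoxyphenyl group sits on C7 and an oxygen outside the ring sits on S4 in the reaction as drawn: `COc1ccc([C:7]2=[CH:3][CH2:8][O:1][S@@:4](=O)[CH2:6]2)cc1>>COc1ccc([C:7]([CH:3]=[CH2:8])=[CH2:6])cc1.O=[S:4]=[O:1]`. The step drawn here, read from left to right, is a retro-hetero-Diels-Alder loss of sulfur dioxide from a sultine to a diene.

Reading the sultine `COc1ccc([C:7]2=[CH:3][CH2:8][O:1][S@@:4](=O)[CH2:6]2)cc1` for my notes: besides the benzene ring, it holds one six-membered ring, and going round it the atoms run C7, C3, C8, O1, S4, C6 and back to C7. C7 and C3 share the ring's one carbon-carbon double bond. C7 bears the aryl group and no hydrogen, and C3 bears one hydrogen. C8 and C6 are both methylene carbons: C8 stands between C3 and the ring oxygen O1, and C6 stands between S4 and C7. S4 has three neighbours, namely O1, C6 and the outer oxygen, and it is a stereocentre as drawn. The methoxy group stands para to C7 on the benzene ring, and none of the benzene ring's atoms carries a bond on the list of changes.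

Two bonds break, C6-S4 and C8-O1, and the ring is gone. In the diene `[CH2:8]=[CH:3][C:7](=[CH2:6])c1ccc(OC)cc1`, C6-C7 and C3-C8 each rise to a double bond, and C7-C3 drops to a single bond. C7 keeps the aryl group, and C6 and C8 are now methylene ends. In sulfur dioxide `O=[S:4]=[O:1]`, O1-S4 rises to a double bond, and S4 bears its two oxygens and no carbon. At the saddle point the reacting atoms form a ring of six atoms, and the shape is exo.

Both barriers are electronic energies in the gas phase, counted from the reactant at its lowest located minimum, on geometries from B3LYP-D3(BJ)/def2-SVP. -0.3 kcal/mol: by so much this step's barrier moves from B3LYP/def2-SVP, 20.3 kcal/mol, to B3LYP-D3(BJ)/def2-SVP, 20.0 kcal/mol. Its class, 82 steps computed alike, has a median of -0.5 kcal/mol for that change, with eight of ten from -2.0 kcal/mol to +0.2 kcal/mol: this step lies inside that span. The class's median move, -0.5 kcal/mol, is small: what counts on a next step of this class computed alike is the allowance: the barrier at B3LYP/def2-SVP with the median added came within 1.5 kcal/mol of the barrier at B3LYP-D3(BJ)/def2-SVP in eight of ten or more of these steps. For this step too the sum came within the allowance: 19.8 kcal/mol, 0.2 kcal/mol from its barrier at B3LYP-D3(BJ)/def2-SVP; taken as it is, the barrier at B3LYP/def2-SVP misses that at B3LYP-D3(BJ)/def2-SVP by 0.3 kcal/mol; this step is itself among the 82 steps counted.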